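`O=[S:9]1(=O)[CH2:2][CH:7]=[CH:8][C@H:4]1c1ccc(Br)cc1>>O=[S:9]=O.Brc1ccc(/[CH:4]=[CH:8]/[CH:7]=[CH2:2])cc1`

`O=[S:9]1(=O)[CH2:2][CH:7]=[CH:8][C@@H:4]1C1CC1>>O=[S:9]=O.C1CC1/[CH:4]=[CH:8]/[CH:7]=[CH2:2]`

Taken from left to right as drawn, the one reaction is a cheletropic loss of sulfur dioxide from a 3-sulfolene to a diene and so is the other.

The single change between the two structures is the group on C4: a 4-bromophenyl ring in the 4-bromophenyl member, a cyclopropyl ring in the cyclopropyl member. On the left-hand side of each reaction stands one molecule, a five-membered ring of S9, C2, C7, C8 and C4, with a double bond between C7 and C8 and two oxygens on S9. On the right-hand side stand two molecules: sulfur dioxide, made up of S9 and its two oxygens, and an open-chain diene with the carbon chain C2, C7, C8, C4. In both reactions C2-S9 and C4-S9 are lost, and the ring is gone with them. S9, bonded to two carbons and two oxygens on the left, is bonded to its two oxygens alone on the right. C2-C7 rises to a double bond, C8-C4 rises to a double bond, and C7-C8 drops to a single bond. The changed group sits directly on an atom whose bonds change. On the left, C4 is the ring carbon that holds both the group and S9; on the right, C4 is the end carbon of the diene, in the C8-C4 double bond. The other end of the diene, C2, is a methylene end with no group on it.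

Lower means further towards the negative; at 1.0 kcal/mol or less apart, two reaction energies are too close to call; in the solvent model no structure is relaxed again: reactants and products stand as optimised in the gas phase; neither the kind of energy nor the level changes: each number is an electronic reaction energy at B3LYP-D3(BJ)/def2-SVP; either member's reaction energy is a difference between the separate, relaxed molecules of the two sides: right-hand side less left-hand side.

The 4-bromophenyl member has a reaction energy of 3.4 kcal/mol in the gas phase, the cyclopropyl member one of 6.4 kcal/mol; the two differ by 3.0 kcal/mol, with the 4-bromophenyl member the lower.

For the reaction energy in a conductor-like polarizable continuum model of toluene the calculation returns 4.9 kcal/mol for the 4-bromophenyl member and 8.0 kcal/mol for the cyclopropyl member, so that the 4-bromophenyl member lies 3.1 kcal/mol lower.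

The difference, the cyclopropyl member's reaction energy less the 4-bromophenyl member's, is what a formal exchange would cost or give: the cyclopropyl member's reaction forwards together with the 4-bromophenyl member's backwards.

Between the gas phase and the conductor-like model of toluene the shifts in reaction energy are +1.5 kcal/mol for the 4-bromophenyl member, +1.6 kcal/mol for the cyclopropyl member; with its sign, the difference is +3.0 kcal/mol before and +3.1 kcal/mol after the change, 0.1 kcal/mol apart.

For this class the count runs over 365 pairs, which draw on 285 reactions: signs aside, the median is 1.7 kcal/mol for a reaction energy's shift and 0.2 kcal/mol for a difference's change, and 0.5 kcal/mol bounds the change in eight pairs out of ten; a lower member is named in the gas phase in 269 pairs; in the conductor-like model of toluene that member stays lower in 262, gives way in none, and the call is too close in 7; this pair was itself counted.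

If the pair is a new one of this class, take the difference as it stands in the gas phase and use that value in the conductor-like model of toluene: eight pairs out of ten stay within 0.5 kcal/mol; the lower member stays the lower in 262 of 269 pairs that can be ranked; the 0.2 kcal/mol of a difference compares with 1.7 kcal/mol for a reaction energy on its own: at least double; the accuracy of the continuum model is not what these counts test.

Carried over unchanged, this pair's difference would be off by 0.1 kcal/mol, within the 0.5 kcal/mol allowed; in the gas phase as in the conductor-like model of toluene, the lower reaction energy belongs to the 4-bromophenyl member.

How often such an estimate holds was counted on some computed cases of the class; for further cases it may hold less often.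

B3LYP-D3(BJ)/def2-SVP puts the gas-phase reaction energies too low: on the same geometries ωB97M-V/def2-TZVP gives +13.6 kcal/mol for the 4-bromophenyl member and +15.8 kcal/mol for the cyclopropyl member.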